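Two reactants stand side by side, `CC[C:6](=[O:1])/[C:2](=[C:7](/C)[O:9][SiH3:8])c1ccco1` and `CC[C:6](=[O:1])/[C:2](=[C:7](/C)[O:9][SiH3:8])c1cccnc1`, and they share one chain. C6 carries the ketone oxygen O1 and an ethyl group, C7 carries a methyl group and O9, and O9 bears the silyl group with its silicon Si8. C2 joins C6 to C7 and bears the ring that varies. For the 2-furyl member the step is written `CC[C:6](=[O:1])/[C:2](c1ccco1)=[C:7](/C)[O:9][SiH3:8]>>CC/[C:6]([O:1][SiH3:8])=[C:2](\c1ccco1)[C:7](C)=[O:9]`. The silyl group moves from O9 to O1: O1-Si8 forms and O9-Si8 breaks. C6-C2 rises to a double bond and C2-C7 drops to a single bond, while C7-O9 rises to a double bond and O1-C6 drops to a single bond.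

The one change is the group on C2. That atom is the end of no bond that forms or breaks, yet both of its chain bonds change order, and the ring stands directly on it. The 2-furyl ring has five ring atoms, one of them oxygen, and is attached through the carbon next to that oxygen. The 3-pyridyl ring has six ring atoms, one of them nitrogen, and is attached through a carbon with one ring atom between it and the nitrogen.

From the structures, the forecaster reasoned that enolate-like negative charge should concentrate on C2 at the transition state. It expected a withdrawing group on C2 to stabilise that transition state relative to the reactant. The forecaster judged the 3-pyridyl ring to withdraw electrons by induction through its nitrogen. The forecaster thought the 2-furyl ring a donor that would slightly disfavour extra negative charge at C2. It reasoned that a twisted ring and a migration with little net charge separation should dilute the effect. The forecaster concluded that the 3-pyridyl member should have the lower barrier.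

Unless something else is named, an energy here is an electronic energy at ωB97M-V/def2-TZVP on geometries from B3LYP-D3(BJ)/def2-SVP in the gas phase, and a barrier is counted from the reactant at its lowest located minimum. The blind forecast that the 3-pyridyl member would have the lower barrier does not hold: the barrier in electronic energy above the reactant at its lowest located minimum at ωB97M-V/def2-TZVP//B3LYP-D3(BJ)/def2-SVP in the gas phase for the 3-pyridyl member, 4.9 kcal/mol, is higher than that for the 2-furyl member, 3.6 kcal/mol. On the size of the gap, the blind forecast of 0.8 kcal/mol for the gap by which the 3-pyridyl member would lie below the other, both barriers taken in electronic energy above the reactant at its lowest located minimum at ωB97M-V/def2-TZVP//B3LYP-D3(BJ)/def2-SVP in the gas phase, came out 2.1 kcal/mol too large. In the calculation, the barrier in electronic energy above the reactant at its lowest located minimum at ωB97M-V/def2-TZVP//B3LYP-D3(BJ)/def2-SVP in the gas phase of the 2-furyl member lies 1.3 kcal/mol below that of the 3-pyridyl member.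

Each member's transition state can now be read bond by bond. The bonds to ask about are O1-Si8 and O9-Si8, the two that silicon makes and loses, and then the charges on the atoms they join. Charges are IAO charges and bond orders are Wiberg bond orders in the IAO basis, at B3LYP-D3(BJ)/def2-SVP. The two members are about the same in the share of its change in bond order that O1-Si8 has made, the share of its change in bond order that O9-Si8 has made, the charge on O1, the charge on O9 and the charge on Si8, all at the transition state. As for the place of the saddle point on the path, the transition state is central in both members. The remaining question is where the step ends. For the two products, the reaction energy in electronic energy between the separate, relaxed molecules of the two sides at ωB97M-V/def2-TZVP//B3LYP-D3(BJ)/def2-SVP in the gas phase for the 3-pyridyl member, 0.2 kcal/mol, and that for the 2-furyl member, -0.1 kcal/mol, are about the same. The barrier in electronic energy above the reactant at its lowest located minimum at B3LYP-D3(BJ)/def2-SVP in the gas phase for the 3-pyridyl member, 4.8 kcal/mol, and that for the 2-furyl member, 4.3 kcal/mol, are about the same.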